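`CO[B:9](OC)[CH2:8][C:1](c1cccnc1)=[O:5]`

B9-O5 has to be made and B9-C8 has to be broken in the reaction `CO[B:9](OC)[CH2:8][C:1](c1cccnc1)=[O:5]>>CO[B:9](OC)[O:5][C:1](c1cccnc1)=[CH2:8]`. As drawn, from left to right, this step is a 1,3-shift of boron from carbon to oxygen in an alpha-boryl ketone.

Four atoms carry every change in the drawn structures: B9, C8, C1 and O5. The reactant is a ketone. Its carbonyl carbon C1 is double-bonded to the oxygen O5 and carries two carbon substituents, the methylene carbon C8 and a pyridine ring. That ring is six-membered and holds one nitrogen atom. It is attached to C1 through a ring carbon separated from the ring nitrogen by a single ring carbon. C8 bears two hydrogens and is single-bonded to both C1 and the boron atom B9. B9 carries two methoxy groups in addition to C8, which gives it three substituents. The reacting atoms therefore run as an open chain in the order B9, C8, C1, O5, with boron at one end and the carbonyl oxygen at the other.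

In the product the chain runs C8, C1, O5, B9. B9-O5 forms as a new bond, and B9-C8 breaks. In the same step C8-C1 rises to a double bond and C1-O5 drops to a single bond. C8 is now a methylene end, still bearing its two hydrogens and joined to C1 by the new carbon-carbon double bond. C1 carries O5 and the pyridine ring, the same ring as in the reactant and attached in the same way. B9 keeps both methoxy groups and, with O5, now bears three oxygen atoms. Each hydrogen stays on the carbon that carries it as drawn, and reactant and product are isomers. The groups on boron and the ring on C1 are thus spectators in the drawn bond changes, and they stand next to the reacting atoms on both sides of the arrow. A path followed from the saddle point down to both ends links these two structures, and the question for this case is where along that path the saddle point lies.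

A bond's progress is the share made of its change in Wiberg bond order from end to end of the path; the energies, electronic, in the gas phase, at B3LYP-D3(BJ)/def2-SVP, count from the minimum at the reactant end of the path. The barrier comes to 28.9 kcal/mol, the reaction energy to -9.8 kcal/mol. At the saddle point B9-O5 measures 1.59 Å (bond order 0.64) and B9-C8 measures 1.89 Å (bond order 0.50). 53%: so far, on the mean, the two forming and breaking bonds have come at the saddle point; over 59 steps of the class, computed alike, the median is 52%, and the middle eight tenths run from 49% to 54%: this step lies at the upper edge of that span, within a point of its end. Up to a reaction energy of -13.4 kcal/mol, their median, these steps make up the more downhill half, with saddle points at a median of 51%; the other half at 52%: within a point of each other: in this class the two halves do not part; this step is of the less downhill half. Three classes, computed alike and ordered by their median reaction energies, each with that median and, behind it, the median of how far the bonds have come at its saddle points: a 1,3-dipolar cycloaddition of an azimine to an alkyne, 359 steps: -50.3 kcal/mol, 30%; this step's class, 59 steps: -13.4 kcal/mol, 52%; a 1,3-shift of a silyl group from nitrogen to oxygen, 90 steps: +4.7 kcal/mol, 50%. Of every 100 steps of this step's class 51 have the bond in B9-O5's place further along at the saddle point, 0 the one in B9-C8's place, and in 49 the two are level or no call can be made; for this step no call can be made. In this step's class the bonds have come within 3 points of the class's median in eight of ten or more of the steps: so much to allow for on a next step of the class.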